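The two partners are a bare fluoride ion, `[F-:2]`, and a secondary alkyl bromide, `CC[CH:3](CC)[Br:8]`. In the bromide the reacting carbon C3 carries one hydrogen, the bromine Br8 and two ethyl groups, so the carbon skeleton is the same on both sides of C3. The fluoride F2 bears the negative formal charge at the start and is bonded to nothing. The products are the alkyl fluoride `CC[CH:3]([F:2])CC` and a bromide ion, `[Br-:8]`, which now holds the negative charge. Comparison of the drawn structures leaves two bonds to follow, and both involve C3. F2-C3 forms. C3-Br8 breaks. The whole reaction reads `[F-:2].CC[CH:3](CC)[Br:8]>>CC[CH:3](CC)[F:2].[Br-:8]`.

The drawing leaves several things open. How high is the barrier? Where on the path does the transition state lie? Do the two bonds change together, or one after the other, and if so in which order? Answering these requires a walk along the computed path from the reactant end, with attention to two distances at C3 and to the bond orders that belong to them.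

Two conventions come before any number. On the energies, what follows is electronic energy at B3LYP-D3(BJ)/ma-def2-SVP (with p functions on hydrogen) in a conductor-like polarizable continuum model of acetonitrile wherever nothing else is named, with each barrier counted from the complex of the two partners; the geometries were optimised in that medium too. On the bonds, by bond order is meant the Wiberg bond order in the IAO basis.

The place to start is the reactant end of the stretch, where the things to look at are the distance from the incoming fluoride to C3 and the state of the bond to bromine: at 4% of the stretch of the path in which the bonds change the electronic energy at B3LYP-D3(BJ)/ma-def2-SVP (with p functions on hydrogen) in a conductor-like polarizable continuum model of acetonitrile is 6.7 kcal/mol above the complex of the two partners, with F2-C3 at 2.71 Å (bond order 0.03), C3-Br8 at 2.24 Å (0.76).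

The next thing to look at is the top of the energy profile. There the same two distances and the same two bond orders show where each bond stands when the energy is at its maximum. In the calculation, at 42% of that stretch the energy is 12.1 kcal/mol, with F2-C3 at 2.28 Å (bond order 0.18), C3-Br8 at 2.60 Å (0.41).

This point is the saddle point of the step, and its energy is the answer to the question of height. The optimised structures yield a barrier in electronic energy above the complex of the two partners at B3LYP-D3(BJ)/ma-def2-SVP (with p functions on hydrogen) in a conductor-like polarizable continuum model of acetonitrile that comes to 12.1 kcal/mol. A single-point energy on the same geometries places beside it a barrier in electronic energy above the complex of the two partners at ωB97M-V/def2-TZVP//B3LYP-D3(BJ)/ma-def2-SVP (with p functions on hydrogen) in a conductor-like polarizable continuum model of acetonitrile that comes to 12.3 kcal/mol.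

The question of sequence remains, and it is settled by following both bond orders over the whole stretch of the path. As for the sequence, along the path C3-Br8 changes before F2-C3.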